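`C[C:7](=[O:9])[N:5](O)[C:6](N)=O`

Notes to self on the carbamoyl shift. Bonds: C6-O9 forms and C6-N5 breaks. That is the whole move as drawn: the carbamoyl carbon C6 leaves the nitrogen N5 and ends up on the acetyl oxygen O9. The starting material is `C[C:7](=[O:9])[N:5](O)[C:6](N)=O`, where N5 carries a hydroxyl group, the acetyl carbon C7 and the carbamoyl carbon C6. The product is `C/[C:7]([O:9][C:6](N)=O)=[N:5]\O`. Reading the two drawings side by side, C7-O9 drops to a single bond, and C7-N5 rises to a double bond. The hydroxyl group stays on N5 throughout, and the methyl group stays on C7.

At the saddle point the reacting atoms N5, C6, O9 and C7 form a ring of four atoms. The saddle point and the minima on both sides were optimised at B3LYP-D3(BJ)/def2-SVP in the gas phase; every other level named below is a single point on those geometries.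

Questions to keep open while reading on. How high is the barrier for passing C6 across? How much does that number move when the level changes? What does the reaction energy come to at each level?

Convention for what comes next: barriers are counted from the minimum at the reactant end of the path; unless something else is named they are given in electronic energy, in the gas phase, at B3LYP-D3(BJ)/def2-SVP.

Barriers, all four levels in one go: the barrier in electronic energy above the minimum at the reactant end of the path in the gas phase, always with the saddle point and the minima on both sides as optimised at B3LYP-D3(BJ)/def2-SVP, comes to 52.5 kcal/mol at B3LYP-D3(BJ)/def2-SVP, 52.0 kcal/mol at B3LYP/def2-SVP, 53.3 kcal/mol at M06-2X/def2-TZVP and 51.0 kcal/mol at ωB97M-V/def2-TZVP.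

Reaction energies, same order of levels. At the geometry's own level the calculation gives a reaction energy in electronic energy between the minima at the two ends of the path at B3LYP-D3(BJ)/def2-SVP in the gas phase that comes to 19.0 kcal/mol. Next, the calculation gives a reaction energy in electronic energy between the minima at the two ends of the path at B3LYP/def2-SVP//B3LYP-D3(BJ)/def2-SVP in the gas phase that comes to 18.1 kcal/mol. Then the calculation gives a reaction energy in electronic energy between the minima at the two ends of the path at M06-2X/def2-TZVP//B3LYP-D3(BJ)/def2-SVP in the gas phase that comes to 14.8 kcal/mol. The fourth value the calculation gives is a reaction energy in electronic energy between the minima at the two ends of the path at ωB97M-V/def2-TZVP//B3LYP-D3(BJ)/def2-SVP in the gas phase that comes to 15.4 kcal/mol.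

Now the shifts of the barrier against the geometry's own level, one by one. In electronic energy in the gas phase, the change from B3LYP-D3(BJ)/def2-SVP to B3LYP/def2-SVP//B3LYP-D3(BJ)/def2-SVP moves the barrier, counted from the minimum at the reactant end of the path, by 0.5 kcal/mol, which counts as about the same. In electronic energy in the gas phase, the change from B3LYP-D3(BJ)/def2-SVP to M06-2X/def2-TZVP//B3LYP-D3(BJ)/def2-SVP moves the barrier, counted from the minimum at the reactant end of the path, by 0.8 kcal/mol, which counts as about the same. In electronic energy in the gas phase, the change from B3LYP-D3(BJ)/def2-SVP to ωB97M-V/def2-TZVP//B3LYP-D3(BJ)/def2-SVP lowers the barrier, counted from the minimum at the reactant end of the path, by 1.5 kcal/mol.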